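Notes to self. Start at the reactant end of the path, where no bond has started to change: `COC(=O)C[C:5]#[N+:9][S-:8].FC(F)(F)[C:2]#[CH:3]>>COC(=O)C[c:5]1[n:9][s:8][cH:3][c:2]1C(F)(F)F`. The step drawn here, read from left to right, is a 1,3-dipolar cycloaddition of a nitrile sulfide to an alkyne.

Take the two molecules one at a time. The nitrile sulfide is `COC(=O)C[C:5]#[N+:9][S-:8]`: a three-atom chain C5, N9, S8, with C5-N9 drawn as a triple bond, a formal plus charge on N9 and a formal minus charge on S8. S8 carries nothing else; it is the open end of the chain. C5 carries a methylene group, and that methylene group carries a methyl ester. The ester group is one carbon removed from C5 and takes part in no bond change.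

The alkyne is `FC(F)(F)[C:2]#[CH:3]`: C2 and C3 joined by a triple bond. C2 bears the trifluoromethyl group and C3 bears a hydrogen, so the two alkyne carbons differ: one substituted end, one terminal end.

Now the pairing. The product is `COC(=O)C[c:5]1[n:9][s:8][cH:3][c:2]1C(F)(F)F`. Read round its ring: C5, N9, S8, C3, C2 and back to C5, a five-membered ring with one nitrogen, one sulfur and three carbons. Two bonds form: C5-C2 and S8-C3. So the carbon end of the nitrile sulfide meets the alkyne carbon with the trifluoromethyl group, and the sulfur end meets the alkyne carbon with the hydrogen. No bond breaks. C5-N9 and C2-C3 each link the same two atoms on both sides: a triple bond on the left, a ring bond on the right. The formal charges on N9 and S8 are gone in the product as drawn.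

What sits around the new ring: C5 keeps the methylene group with its ester, C2 keeps the trifluoromethyl group, C3 keeps its hydrogen, and N9 and S8 carry no substituent. The two groups stand on neighbouring ring carbons, joined through the new C5-C2 bond.

The question for these notes: on the path from the complex of the two molecules to this ring, how far have C5-C2 and S8-C3 come at the saddle point, and where does that place this step in its class?

At B3LYP-D3(BJ)/def2-SVP in the gas phase: electronic energies, counted from the complex of the two partners; a bond's progress is the share made of its change in Wiberg bond order between the path's two ends. The barrier comes to 9.5 kcal/mol, the reaction energy to -80.7 kcal/mol. The saddle point has C5-C2 at 2.40 Å (bond order 0.19) and S8-C3 at 2.67 Å (bond order 0.26). On the mean the two forming bonds have come 18% of their way at the saddle point; the 205 steps of its class computed alike show a median of 18%, eight of ten between 16% and 20%: this step lies inside that span. Halved at the median of their reaction energies, -75.4 kcal/mol, these steps show a median of 17% at the saddle points of the more downhill half and of 19% in the other half: in this class the bonds have come less far at the saddle points of the more downhill steps; this step is of the more downhill half. Three classes computed alike, in the order of their median reaction energies, each with that median and with the median of how far the bonds have come at its saddle points: this step's class, 205 steps: -75.4 kcal/mol, 18%; a 1,3-dipolar cycloaddition of an azide to an alkene, 434 steps: -21.0 kcal/mol, 35%; a loss of carbon dioxide from a 1,3,4-oxathiazol-2-one to a nitrile sulfide, 44 steps: +8.6 kcal/mol, 62%. In this step's class the bonds have come within 2 points of the class's median in eight of ten or more of the steps: so much to allow for on a next step of the class; less far the more downhill that next step is. On the same geometries the more reliable ωB97M-V/def2-TZVP gives this step a reaction energy of -88.7 kcal/mol. At ωB97M-V/def2-TZVP the median reaction energy for this step's class would be about -83 kcal/mol in place of -75.4 kcal/mol. At ωB97M-V/def2-TZVP the median reaction energy for the loss of carbon dioxide from a 1,3,4-oxathiazol-2-one to a nitrile sulfide would be about +18 kcal/mol in place of +8.6 kcal/mol.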